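Reading `CCOc1ccc(-[c:8]2[n:1][n:9][n:4](C)[n:3]2)o1>>CCOc1ccc([C:8]#[N+:3][N-:4]C)o1.[N:1]#[N:9]` as drawn, the groups on the reacting atoms come straight off the page: a furan ring sits on C8 and a methyl group sits on N4. The reactant is a neutral molecule of two rings. One is a tetrazole, a five-membered ring of one carbon and four nitrogens, running C8, N1, N9, N4, N3 and back to C8. Apart from the methyl group on N4 and the furan on C8, this ring has no other group: N1, N9 and N3 carry nothing, and no ring atom bears a hydrogen. The furan, with four carbons and one oxygen in its ring, is joined to C8 through a carbon next to its oxygen. The other carbon next to that oxygen carries an ethoxy group. In the reaction, C8-N1 and N4-N9 break and the tetrazole ring opens. N1 and N9 leave as a molecule of dinitrogen, with N9-N1 now a triple bond. In the open-chain product, C8-N3 is a triple bond, N3 carries a formal positive charge and N4 carries a formal negative charge.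

We have computed 48 reactions of this reaction's class ourselves and counted them into a card (a summary in numbers, counted over reactions of one class); as drawn, each of them is a loss of dinitrogen from a 2-substituted tetrazole to a nitrile imine; all of them start from a 2-methyltetrazole whose position 5 bears a furan-2-yl ring with a group at its own position 5. A barrier counts from the minimum at the reactant end of the path; all energies are electronic, at ωB97M-V/def2-TZVP//B3LYP-D3(BJ)/def2-SVP in the gas phase. Eight of ten barriers of the card lie between 50.6 kcal/mol and 52.1 kcal/mol; the median is 51.4 kcal/mol. The card's test on itself: each member is left out in turn and given the median of the others; the mean absolute error is 0.5 kcal/mol, and 100% of the estimates lie within two kcal/mol. Estimated from the other members alone, this reaction's barrier is 51.4 kcal/mol. Computed, this reaction's barrier comes to 49.9 kcal/mol. Among the card's barriers this one lies under the lower end of the span that holds eight of ten. The estimate is 1.5 kcal/mol too high; this miss is larger than the card's mean error, 0.5 kcal/mol. At the saddle point, in eight of ten of the card's reactions C8-N1 measures between 1.80 Å and 1.81 Å; the card's estimate is 1.81 Å, the calculated length 1.79 Å; in eight of ten of the card's reactions N4-N9 measures between 2.07 Å and 2.13 Å; the card's estimate is 2.10 Å, the calculated length 2.05 Å.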